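The starting material `C[CH2:6]CC(O)(O)[CH:4]=[O:2]` is an open chain that ends in an aldehyde, whose carbon is C4 and whose oxygen is O2. Next to C4 stands a carbon that bears two hydroxyl groups. A methylene group links that carbon to C6, and C6 carries a methyl group as well as the hydrogen H6. The product `C[CH:6]1CC(O)(O)[CH:4]1[OH:2]` is a cyclobutane ring with a new hydroxyl group on C4. To get there, C6-H6 breaks, O2-H6 forms and C6-C4 forms, while C4-O2 drops to a single bond. The reacting atoms C6, H6, O2 and C4 make up a ring of four atoms at the transition state.

What would one expect from the structures alone? The forecaster reasoned that C6 has no double bond beside it, so that C6-H6 should have to be cut as a plain single bond at high cost. It reasoned that the closing of a small ring and the loss of the carbonyl double bond would add to that cost, and it expected a high barrier on these grounds. The forecaster judged the product to be above the reactant in energy, so the transition state should be late. The forecaster argued that the hydrogen is the lightest participant and that the oxygen is the best acceptor at hand, so C6-H6 should change before C6-C4. The forecaster concluded that hydrogen shift and ring closure would fall apart in time, so that the path would run in two stages through its single transition state.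

Two conventions are needed for what follows. For the energies, barriers are counted from the minimum at the reactant end of the path; unless something else is named they are given in electronic energy, in the gas phase, at B3LYP-D3(BJ)/def2-SVP. For the electronic quantities, the charges are IAO charges and the bond orders are of Wiberg's kind, in the IAO basis.

The place to look at on the way from reactant to product is the top of the energy profile, where H6 stands between C6 and O2 and where C6 faces C4 across the ring of four atoms: 70% into the stretch of the path in which the bonds change, the electronic energy at B3LYP-D3(BJ)/def2-SVP in the gas phase stands at 86.2 kcal/mol above the minimum at the reactant end of the path; C6-C4 is 1.92 Å long (bond order 0.47), O2-H6 is 1.33 Å long (0.25), C6-H6 is 1.50 Å long (0.21). This is the saddle point itself, for which the calculation gives a barrier of 86.2 kcal/mol in electronic energy above the minimum at the reactant end of the path at B3LYP-D3(BJ)/def2-SVP in the gas phase. A single-point energy on the same geometry yields a barrier of 84.3 kcal/mol in electronic energy above the minimum at the reactant end of the path at ωB97M-V/def2-TZVP//B3LYP-D3(BJ)/def2-SVP in the gas phase. As to the height, the blind forecast of 74.0 kcal/mol for the barrier in electronic energy above the minimum at the reactant end of the path at B3LYP-D3(BJ)/def2-SVP in the gas phase came out 12.2 kcal/mol too low.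

Where on the path does this summit belong? The blind forecast that the transition state would be late does not hold: judged by how far the bond changes have come, the transition state is central.

Beyond the summit, the matter of interest is where H6 has come to rest and what remains to be done between C6 and C4. Close to the product end of the stretch, 96% into the stretch of the path in which the bonds change, the electronic energy at B3LYP-D3(BJ)/def2-SVP in the gas phase stands at 52.1 kcal/mol above the minimum at the reactant end of the path; C6-C4 is 1.87 Å long (bond order 0.85), O2-H6 is 0.99 Å long (0.75), C6-H6 is 1.98 Å long (0.01).

Do the three bonds change in separate phases? On the form of the path, the blind forecast that the path would run in two stages does not hold: along the path the bonds change in one stage. With regard to the sequence of the two bonds at C6, the forecast that C6-H6 would change before C6-C4 along the path has the numbers leaning in its favour: the bond orders put C6-H6 ahead, though the lead is not large enough on every measure for a firm call.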